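What do the atoms on the two sides of this step do, and what is attached to each of them?

Start with the groups on and next to the reacting atoms, as the drawing gives them: `CC(=O)c1ccc(S[C:2]([O:4][CH2:1][CH:3]=[CH2:9])=[S:6])cc1>>CC(=O)c1ccc(S[C:2](=[O:4])[S:6][CH2:9][CH:3]=[CH2:1])cc1`.

The step drawn here, read from left to right, is a [3,3] rearrangement of an O-allylic thiono compound to the S-allylic thiolo compound, drawn as one step.

In the reactant, C2 is the central carbon, and it has three partners: S6 through a double bond, O4 through a single bond, and a second sulfur, unlabelled, through a single bond. That unlabelled sulfur links C2 to a benzene ring, and the ring carries an acetyl group para to the sulfur. O4 carries a three-carbon chain through C1, a methylene carbon. C1 is bonded to C3, which bears one hydrogen, and C3 is joined by a double bond to C9, the terminal methylene carbon. Apart from the bonds of the chain and the bond from C1 to O4, these three carbons bear hydrogens alone.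

Two bonds change partners. S6-C9 forms, and in the product the chain is bound to sulfur through the carbon that was its terminal methylene carbon. O4-C1 breaks. At the central carbon, C2-O4 rises to a double bond and S6-C2 drops to a single bond, and C2 in the product has two singly bonded sulfurs. Along the chain, C3-C9 drops to a single bond and C1-C3 rises to a double bond, with C1 as the product's terminal methylene carbon.

The zero of every barrier is the reactant at its lowest located minimum; barriers are told in electronic energy, at B3LYP-D3(BJ)/def2-SVP; a solvent model enters by single points alone, on the geometries optimised in the gas phase.

This step's barrier stands at 24.8 kcal/mol in the gas phase and at 22.9 kcal/mol in a conductor-like polarizable continuum model of acetonitrile; the shift with the change of medium is -1.9 kcal/mol.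

Among the steps counted for the class, 367 in all, the shifts centre on a median of -1.6 kcal/mol, with eight of ten inside -2.5 kcal/mol to -0.5 kcal/mol; this step is one of the counted; it lies within that span.

Where a further step of this class comes in, the class's rule gives that step's barrier in the conductor-like model of acetonitrile as the one in the gas phase less 1.6 kcal/mol, the margin being 1.1 kcal/mol, the span's greatest distance from the median; such a margin leaves the continuum model's own error aside; the margin of this class is larger than half of its median shift (1.1 kcal/mol against 1.6 kcal/mol): in eight of ten counted steps the barrier shifts the same way, by -2.5 kcal/mol at one end and -0.5 kcal/mol at the other.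

On the present step 24.8 kcal/mol less 1.6 kcal/mol comes out at 23.2 kcal/mol; computed in the conductor-like model of acetonitrile, the barrier is 22.9 kcal/mol; the two lie 0.3 kcal/mol apart, inside the margin; with nothing taken off the gap would be 1.9 kcal/mol.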